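`N#C[C:2]1=[C:3](C#N)[C@:7]2(c3ccc(F)cc3)[CH:6]=[CH:4][C@H:5]1[CH2:10][CH2:9]2`

The bridgehead C7 of `N#C[C:2]1=[C:3](C#N)[C@:7]2(c3ccc(F)cc3)[CH:6]=[CH:4][C@H:5]1[CH2:10][CH2:9]2` carries a fluorophenyl group, while the other bridgehead, C5, carries a hydrogen. Each carbon of the C3-C2 alkene bears a cyano group, and these two carbons stand next to the bridgeheads: C3 is bonded to C7, and C2 is bonded to C5. The C4-C6 alkene joins the bridgeheads on a second side, and the saturated C10-C9 bridge joins them on a third.

The step as drawn is `N#C[C:2]1=[C:3](C#N)[C@:7]2(c3ccc(F)cc3)[CH:6]=[CH:4][C@H:5]1[CH2:10][CH2:9]2>>N#C[c:2]1[c:3](C#N)[c:7](-c2ccc(F)cc2)[cH:6][cH:4][cH:5]1.[CH2:10]=[CH2:9]`. As drawn, from left to right, this step is a retro-Diels-Alder loss of an alkene from a bicyclooctadiene to an arene. Two bonds break, C7-C9 and C5-C10, and each ties the saturated bridge to a bridgehead. The bridge leaves as `C=C`. What remains is the six-membered ring of `N#Cc1cccc(-c2ccc(F)cc2)c1C#N`.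

The forecaster reasoned that forming the arene and a free alkene should strongly favour the products. The forecaster expected the aryl and cyano groups to gain conjugation with the new ring, which would push the reaction energy further negative. The forecaster thought that the developing arene should ease the barrier, and that the cyano and aryl groups should help slightly.

How high is the barrier, then, and where does the step end? Energies are given in electronic energy at ωB97M-V/def2-TZVP//B3LYP-D3(BJ)/def2-SVP in the gas phase, unless something else is named, and a barrier is counted from the reactant at its lowest located minimum. The calculation finds a barrier in electronic energy above the reactant at its lowest located minimum at ωB97M-V/def2-TZVP//B3LYP-D3(BJ)/def2-SVP in the gas phase that comes to 35.0 kcal/mol. The blind forecast of 37.0 kcal/mol for the barrier in electronic energy above the reactant at its lowest located minimum at ωB97M-V/def2-TZVP//B3LYP-D3(BJ)/def2-SVP in the gas phase was 2.0 kcal/mol too high, which counts as a hit.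

A separate starting point is the path's own end, which yields a barrier in electronic energy above the minimum at the reactant end of the path at ωB97M-V/def2-TZVP//B3LYP-D3(BJ)/def2-SVP in the gas phase that comes to 35.0 kcal/mol.

The next question is what the choice of level does to the same saddle point. With the saddle point and the minima on both sides kept as optimised at B3LYP-D3(BJ)/def2-SVP, the barrier in electronic energy above the reactant at its lowest located minimum in the gas phase comes to 28.2 kcal/mol at B3LYP-D3(BJ)/def2-SVP, 34.3 kcal/mol at PBE0-D3(BJ)/def2-SVP, 32.1 kcal/mol at PBE0-D3(BJ)/def2-TZVP, 37.3 kcal/mol at ωB97X-D/def2-SVP and 35.0 kcal/mol at ωB97M-V/def2-TZVP. The comparison can also be made one level at a time. In the first comparison, set against B3LYP-D3(BJ)/def2-SVP, PBE0-D3(BJ)/def2-SVP//B3LYP-D3(BJ)/def2-SVP raises the barrier, counted from the reactant at its lowest located minimum, by 6.1 kcal/mol, both in electronic energy in the gas phase. In the second, set against B3LYP-D3(BJ)/def2-SVP, PBE0-D3(BJ)/def2-TZVP//B3LYP-D3(BJ)/def2-SVP raises the barrier, counted from the reactant at its lowest located minimum, by 4.0 kcal/mol, both in electronic energy in the gas phase. In the third, set against B3LYP-D3(BJ)/def2-SVP, ωB97X-D/def2-SVP//B3LYP-D3(BJ)/def2-SVP raises the barrier, counted from the reactant at its lowest located minimum, by 9.2 kcal/mol, both in electronic energy in the gas phase.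

Solvent comes last. Going from the gas phase to a conductor-like polarizable continuum model of acetonitrile at B3LYP-D3(BJ)/def2-SVP, in electronic energy, moves the barrier, counted from the reactant at its lowest located minimum, by 0.9 kcal/mol, which counts as about the same, and going from the gas phase to the SMD (solvation model based on density) continuum model of acetonitrile at B3LYP-D3(BJ)/def2-SVP, in electronic energy, moves the barrier, counted from the reactant at its lowest located minimum, by 0.5 kcal/mol, which counts as about the same. In the other medium, going from the gas phase to a conductor-like polarizable continuum model of toluene at B3LYP-D3(BJ)/def2-SVP, in electronic energy, moves the barrier, counted from the reactant at its lowest located minimum, by 0.5 kcal/mol, which counts as about the same, and going from the gas phase to the SMD (solvation model based on density) continuum model of toluene at B3LYP-D3(BJ)/def2-SVP, in electronic energy, moves the barrier, counted from the reactant at its lowest located minimum, by 0.1 kcal/mol, which counts as about the same.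

That leaves the end of the step. The path closes with a reaction energy of -0.6 kcal/mol in electronic energy between the minima at the two ends of the path at ωB97M-V/def2-TZVP//B3LYP-D3(BJ)/def2-SVP in the gas phase. Beside it stands a reaction energy of -5.4 kcal/mol in electronic energy between the minima at the two ends of the path at B3LYP-D3(BJ)/def2-SVP in the gas phase. The calculation also yields a reaction energy of 3.1 kcal/mol in electronic energy between the separate, relaxed molecules of the two sides at ωB97M-V/def2-TZVP//B3LYP-D3(BJ)/def2-SVP in the gas phase. On the reaction energy, the blind forecast of -30.0 kcal/mol for the reaction energy in electronic energy between the separate, relaxed molecules of the two sides at ωB97M-V/def2-TZVP//B3LYP-D3(BJ)/def2-SVP in the gas phase was 33.1 kcal/mol too low.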